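`NOC(=O)[CH2:8][O:4][CH:1]=O`

The bonds to be made and broken among C1, O4, C8 and H8 can be read from the reaction as drawn, `NOC(=O)[CH2:8][O:4][CH:1]=O>>NOC(=O)[CH:8]=[O:4].O=[CH2:1]`. In this step a carbon-hydrogen bond forms, a carbon-hydrogen bond breaks, a carbon-oxygen bond breaks and a carbon-oxygen single bond becomes a double bond; the steps of its class, steps that start from one molecule, taken from two public data sets and computed anew, all share this pattern of bonds between the same elements. The class takes in which changing bonds share an atom and leaves out all else in a structure; in size the members go up to 9 non-hydrogen atoms. The reactant is a formate ester. Its formyl carbon C1 bears one hydrogen and a doubly bonded oxygen, and the single-bonded oxygen O4 joins C1 to the methylene carbon C8. Besides O4, C8 carries H8, a second hydrogen and the carbonyl carbon of a further ester group, whose single-bonded oxygen is attached to the nitrogen of an amino group. In the step, the C1-H8 bond forms and the C8-H8 bond breaks. The C1-O4 bond also breaks, and the C8-O4 bond rises to a double bond. At the saddle point the reacting atoms C1, O4, C8 and H8 form a ring of four atoms. The single reactant gives two molecules. C1 now bears two hydrogens and its doubly bonded oxygen, which makes this fragment formaldehyde. C8 now bears one hydrogen and a double bond to O4, giving an aldehyde group attached directly to the ester carbonyl carbon. Barriers from the minimum at the reactant end of the path, in electronic energy, in the gas phase, on geometries optimised at B3LYP-D3(BJ)/def2-SVP. 77.7 kcal/mol at B3LYP-D3(BJ)/def2-SVP, 79.6 kcal/mol at ωB97M-V/def2-TZVP: this step's barrier moves by +1.9 kcal/mol between the two. The 64 steps of its class computed alike show +2.5 kcal/mol in the median for that change, eight of ten between +1.3 kcal/mol and +4.9 kcal/mol: this step lies inside that span. For a next step computed alike expect the barrier at ωB97M-V/def2-TZVP within 2.4 kcal/mol of its barrier at B3LYP-D3(BJ)/def2-SVP plus the class's median: the sum lay that near in eight of ten or more of the steps counted. If nothing is added, this step's barrier at B3LYP-D3(BJ)/def2-SVP is 1.9 kcal/mol off the one at ωB97M-V/def2-TZVP; the class's median added gives a sum of 80.2 kcal/mol, 0.6 kcal/mol away: within the allowance. This step is itself among the 64 steps counted.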